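What the forecaster could see was the reaction as drawn, `C[C:9](=[O:3])/[CH:6]=[CH:5]/C(F)(F)F.C[C:1](c1ccco1)=[CH2:2]>>C[C:9]1=[CH:6][C@@H:5](C(F)(F)F)[CH2:2][C@:1](C)(c2ccco2)[O:3]1`, together with the bonds that change, the level of theory and the medium. What it could not see was any number of the calculation. Its reasoning had to start from the drawn structures. The step drawn here, read from left to right, is a hetero-Diels-Alder reaction of a heterodiene with an alkene. Partner A is `C[C:9](=[O:3])/[CH:6]=[CH:5]/C(F)(F)F`, which bears O3, C5, C6 and C9, and partner B is `[CH2:2]=[C:1](C)c1ccco1`, which bears C1 and C2.

In partner A, O3 is double-bonded to C9, C9 carries a methyl group and is joined to C6, and C6 is double-bonded to C5, which bears the trifluoromethyl group. In partner B, C2 is the methylene end of a double bond to C1, and C1 carries a methyl group and a furyl group. Across the reaction C5-C2 and O3-C1 form, and a ring of six atoms closes, with O3, C9, C6, C5, C2 and C1 as its members. C9-O3, C5-C6 and C2-C1 each drop to a single bond, and C6-C9 rises to a double bond.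

The forecaster reasoned that the trifluoromethyl group on C5 would leave partner A strongly electron-poor. The forecaster judged partner B electron-rich, with C2 as its nucleophilic end. It expected C2 to attack C5. The methyl and furyl groups on C1 should stabilize positive charge building at that atom. The forecaster pictured a strongly asynchronous but concerted transition state. It expected C5-C2 to be well advanced at that point, and it expected O3-C1 to stay long and to lag far behind. It judged the pairing of the two partners a favorable match, and it expected the furyl ring to stabilize the charge separation. The forecaster inferred its barrier from this match. The forecaster concluded that one bond far advanced and the other barely begun would place the transition state early.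

The calculation locates a saddle point with a single imaginary frequency of 455i cm-1. The optimised structure shows C5-C2 measuring 1.96 Å at the transition state. The forecast of 2.15 Å for C5-C2 proved 0.19 Å too long. At the oxygen end, the same structure has O3-C1 measuring 2.65 Å. The forecast of 2.70 Å for O3-C1 proved 0.05 Å too long, which counts as a hit. The path ends with C5-C2 measuring 1.53 Å at the product end of the path and O3-C1 measuring 1.45 Å.

For the progress of the bonds, by bond order is meant the Wiberg bond order in the IAO basis, by charge the IAO charge, at B3LYP-D3(BJ)/def2-SVP. The saddle point carries a bond order of 0.51 for C5-C2 at the transition state and a bond order of 0.10 for O3-C1. C5-C2 has made 51% of its change in bond order, and O3-C1 has made 11% of its change in bond order. The two forming bonds have made 31% of their change in bond order on average. The blind forecast that the transition state would be early holds: the transition state is early. C5-C2 is further along than O3-C1 at the transition state. Along the path C5-C2 changes before O3-C1, and along the path the bonds change in one stage. The motion across the saddle point tells the same bonds apart: C5-C2 makes up 94% of the stretching of the two forming bonds in the imaginary mode, and O3-C1 makes up 6% of the stretching of the two forming bonds in the imaginary mode. Taken as a pair, the forming bonds have a synchronicity of 0.36 at the transition state. Within the chain of partner A, the saddle point has a bond order of 1.61 for C9-O3 at the transition state, a bond order of 1.23 for C6-C9 and a bond order of 1.37 for C5-C6. The alkene of partner B comes with a bond order of 1.37 for C2-C1.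

Charge also moves between the two molecules. Partner A has taken up 0.27 e of charge at the transition state.

The energies come next. Unless something else is named, an energy here is an electronic energy at ωB97X-D/def2-SVP on geometries from B3LYP-D3(BJ)/def2-SVP in the gas phase and a barrier is counted from the complex of the two partners. The whole step comes out with a reaction energy that comes to -27.6 kcal/mol between the minima at the two ends of the path, in electronic energy at ωB97X-D/def2-SVP//B3LYP-D3(BJ)/def2-SVP in the gas phase. The cost of bringing each molecule into its saddle-point shape is a separate question. The electronic distortion energy of partner A at B3LYP-D3(BJ)/def2-SVP in the gas phase, 17.2 kcal/mol, is larger than that of partner B, 10.2 kcal/mol. Opposite these costs stands an electronic interaction energy of -17.1 kcal/mol between the two distorted partners at the transition state at B3LYP-D3(BJ)/def2-SVP in the gas phase. The 17.2 kcal/mol of electronic energy to distort partner A, the 10.2 kcal/mol of electronic energy to distort partner B and the electronic interaction energy of -17.1 kcal/mol between them add up to the barrier of 10.3 kcal/mol in electronic energy above the separated molecules at B3LYP-D3(BJ)/def2-SVP in the gas phase. The climb itself is a barrier of 24.8 kcal/mol above the complex of the two partners, in electronic energy at ωB97X-D/def2-SVP//B3LYP-D3(BJ)/def2-SVP in the gas phase. The blind forecast of 17.5 kcal/mol for the barrier in electronic energy above the complex of the two partners at ωB97X-D/def2-SVP//B3LYP-D3(BJ)/def2-SVP in the gas phase proved 7.3 kcal/mol too low.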